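On seeing `C=[C:3](C)[C:9]#N` and `C[NH:2]C` beside `C[N:2](C)[C:9]#N` and `C=[CH:3]C`, the forecaster thought of a small ring. It pictured N2, H2, C3 and C9 gathered at one saddle point, with all four changing bonds partly made or partly undone there.

What do the drawn structures demand? In the reactants H2 is bonded to N2, which also bears two methyl groups, and C9 is the carbon of the cyano group on C3. In the products the cyano group stands on N2 and the hydrogen on C3. So H2-C3 forms, N2-C9 forms, N2-H2 breaks and C3-C9 breaks. The labelled reaction is `C=[C:3](C)[C:9]#N.C[NH:2]C>>C[N:2](C)[C:9]#N.C=[CH:3]C`.

How high did the forecaster think the barrier would be? The forecaster reasoned that so small a ring would give poor orbital overlap. It expected the hydrogen to be handed over at a sharply bent angle, and it expected the cyano carbon to be handed between two centres with its triple bond kept. The forecaster thought that the lone pair on N2 would help by reaching toward C9. It judged that the methyl groups would do nothing to ease the step. A high barrier was what the forecaster expected from all this.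

Where did the forecaster think the transition state would lie? It reasoned that the bonds given up and the bonds won should about balance in energy. The forecaster argued that the cyanamide product would win some conjugation, while it thought propene would give up the conjugation of the nitrile with the double bond. A reaction with so even a balance should, to the forecaster, have a central transition state. The forecaster pictured N2-C9 as still long there, and it expected N2-H2 to be clearly stretched.

The saddle point and the energies are the RGD1 data set's: electronic energies at B3LYP-D3/TZVP in the gas phase, each side as the set optimised it, each molecule on its own. The set assigned the saddle point to this reaction with a trained classifier and reports no path followed from it at a DFT level. Bond orders (Wiberg, IAO basis) and IAO charges are ours, at B3LYP-D3(BJ)/def2-SVP on the set's geometries.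

What does the ring of four atoms look like at the saddle point? The optimised structure has an N2-C9 distance of 1.49 Å at the transition state. On this forming bond, the forecast of 1.98 Å for N2-C9 came out 0.49 Å too long. Its bonding can be read from the fact that the bond order of N2-C9 at the transition state, 0.87, is larger than that of H2-C3, 0.36.

And the bond from nitrogen to hydrogen? The geometry shows an N2-H2 distance of 1.31 Å at the transition state. The forecast of 1.34 Å for N2-H2 came out 0.03 Å too long, which counts as a hit. The other two sides of the ring come with an H2-C3 distance of 1.44 Å and a C3-C9 distance of 1.88 Å. For the two breaking bonds, the bond order of N2-H2 at the transition state, 0.44, and that of C3-C9, 0.49, are about the same.

What does the step cost in energy? Between the two sides the calculation finds a reaction energy of 5.0 kcal/mol. The back reaction has a reverse barrier above the separate products that comes to 77.1 kcal/mol. In the forward direction the saddle point stands at a barrier of 82.1 kcal/mol above the separate reactants. Against that number, the blind forecast of 60.0 kcal/mol for the barrier came out 22.1 kcal/mol too low.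

How far has each bond changed at the saddle point? For the forming pair, N2-C9 has made 72% of its change in bond order at the transition state, and H2-C3 has made 38% of its change in bond order. For the breaking pair, N2-H2 has made 52% of its change in bond order, and C3-C9 has made 55% of its change in bond order. Over the whole ring, the four forming and breaking bonds have made 54% of their change in bond order on average. The bond orders yield a synchronicity of 0.89 at the transition state. As to the position of the saddle point between the two sides, the blind forecast that the transition state would be central holds: the transition state is central.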